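How far does the barrier of `CC(=O)OC[S@:1]([CH2:4][CH:9]=[CH2:6])=[N:2]C(C)=O>>CC(=O)OC[S:1][N:2](C(C)=O)[CH2:6][CH:9]=[CH2:4]` depend on the kind of calculation, and what do I allow for on a next step of this class?

C6-N2 has to be made, and C4-S1 has to be broken. The step drawn here, read from left to right, is a [2,3] rearrangement of an allyl sulfilimine to an N-allyl sulfenamide. Start with the reactant, where S1 carries three groups. One is an acetoxymethyl group, a methylene joined to the oxygen of an acetate ester. The second is the allyl chain, attached through its methylene C4, which runs on to C9 and ends in the terminal methylene C6, with a double bond between C9 and C6. The third is N2, doubly bonded to S1 and bearing an acetyl group. C6 has only C9 and two hydrogens around it. In the product, N2 bears three single bonds: to S1, to the acetyl carbon and to C6. S1 now bears two single bonds, to N2 and to the acetoxymethyl carbon. C6-C9 drops to a single bond, C9-C4 rises to a double bond, and C4 is the new terminal methylene.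

The geometries come from B3LYP-D3(BJ)/def2-SVP; the barriers, electronic energies in the gas phase, count from the reactant at its lowest located minimum. -1.2 kcal/mol: by so much this step's barrier moves from B3LYP/def2-SVP, 14.3 kcal/mol, to B3LYP-D3(BJ)/def2-SVP, 13.1 kcal/mol. Computed alike, 70 steps of its class show a median move of -2.0 kcal/mol; eight of ten moves range from -3.3 kcal/mol to -0.8 kcal/mol: this step lies inside that span. On a next step computed alike the B3LYP/def2-SVP barrier and the class's median together estimate the barrier that B3LYP-D3(BJ)/def2-SVP would give, allowance 1.3 kcal/mol: in the class itself that held for eight of ten or more of the steps. This step's own barriers, 14.3 kcal/mol at B3LYP/def2-SVP and 13.1 kcal/mol at B3LYP-D3(BJ)/def2-SVP, differ by 1.2 kcal/mol; the median puts the sum at 12.3 kcal/mol, a distance of 0.8 kcal/mol: within the allowance. This step is one of the 70 steps counted. B3LYP-D3(BJ)/def2-SVP puts this step's barrier too low: on the same geometries ωB97M-V/def2-TZVP gives 22.4 kcal/mol.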